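`C=C(C)[N+:1](N)([O-:7])[CH2:9]O`

C9-O7 has to form and C9-N1 has to break in the reaction `C=C(C)[N+:1](N)([O-:7])[CH2:9]O>>C=C(C)[N:1](N)[O:7][CH2:9]O`. The steps of one class all share one pattern of changing bonds between the same elements; in this step a carbon-oxygen bond forms and a carbon-nitrogen bond breaks; the members are steps that start from one molecule, taken from a public data set and computed anew. The sorting looks at the changing bonds and at which of them share an atom, at nothing beyond in the molecule; the members hold up to 10 non-hydrogen atoms. The reactant is a single molecule, neutral overall, with two formal charges on neighbouring atoms: N1 carries the positive charge and O7 the negative one, and a single bond joins them. N1 has four bonded neighbours. These are O7, C9, the nitrogen of an amino group and the central carbon of a propenyl unit; that central carbon also holds a methyl group and is doubly bonded to a terminal methylene carbon. C9 is a methylene carbon that bears a hydroxyl group, and N1 is its other neighbour among the heavy atoms. O7 is terminal as drawn, with N1 as its one bonded partner. C9 and O7 thus both stand on N1 in the reactant, and the step exchanges one of these links for a direct link between them: C9-N1 breaks and C9-O7 forms. The product is an uncharged molecule in which O7 bridges N1 and C9, N1 bears three substituents, and C9 bears two oxygen atoms, O7 and that of the hydroxyl group. The two barriers told here count from the minimum at the reactant end of the path; in this class one molecule passes through the saddle point; all at B3LYP-D3(BJ)/def2-SVP in the gas phase, the geometries and harmonic frequencies too. At absolute zero the vibrations still hold energy, the zero-point energy; its change up to the saddle point corrects the electronic barrier. The electronic barrier of this step, 52.1 kcal/mol, becomes 50.1 kcal/mol with zero-point energy: the correction amounts to -2.0 kcal/mol. -2.1 kcal/mol is the median correction over 137 of the class's steps, and -2.7 kcal/mol to -0.9 kcal/mol holds four in five of them; the step told here lies inside that range. An estimate for a further step of the class: its electronic barrier with 2.1 kcal/mol taken off, give or take 1.2 kcal/mol; at least four counted steps in five bear that out. Checked on this step itself: 50.0 kcal/mol from the rule, 50.1 kcal/mol from the calculation, a distance of 0.1 kcal/mol, inside the margin.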